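Take the bonds that have to change in `C[C:4]1(C(F)(F)F)[CH2:7][C:1](=O)[CH2:2]1>>C[C:4](C(F)(F)F)=[CH2:2].O=[C:1]=[CH2:7]`: you must break C7-C4 and C2-C1, two opposite sides of the ring. As drawn, from left to right, this step is a [2+2] cycloreversion of a cyclobutanone to a ketene and an alkene.

What are you looking at on the left? The reactant `C[C:4]1(C(F)(F)F)[CH2:7][C:1](=O)[CH2:2]1` is a cyclobutanone, a four-membered carbon ring made up of C1, C2, C4 and C7. Which atom carries what? C1 is the carbonyl carbon, with its oxygen doubly bonded, and it stands between two methylene carbons, C2 and C7. Across the ring from C1 lies C4, a quaternary carbon bearing a methyl group and a trifluoromethyl group. And what is new on the right? You get two molecules. C7-C1 rises to a double bond: this is the ketene `[CH2:7]=[C:1]=O`, in which C1 now bears two double bonds, one to its oxygen and one to C7. C4-C2 rises to a double bond: this is the alkene `[CH2:2]=[C:4](C)C(F)(F)F`, in which C2 is now a methylene end.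

Counted from the reactant at its lowest located minimum: electronic energies, gas phase, geometries from B3LYP-D3(BJ)/def2-SVP throughout. The barrier of this step: 56.9 kcal/mol at B3LYP/def2-SVP; 56.6 kcal/mol at B3LYP-D3(BJ)/def2-SVP; the move, -0.3 kcal/mol. The moves of 53 steps computed alike in its class have the median -0.7 kcal/mol; eight of ten are found in the span from -1.2 kcal/mol to -0.3 kcal/mol: this step lies at the upper edge of that span. The B3LYP-D3(BJ)/def2-SVP barrier of a next step computed alike is estimated from its B3LYP/def2-SVP barrier by adding the class's median, and 0.5 kcal/mol is the allowance: eight of ten or more of the counted steps lay inside. With nothing added this step's barriers at B3LYP/def2-SVP and at B3LYP-D3(BJ)/def2-SVP lie 0.3 kcal/mol apart; with the median added the sum reads 56.2 kcal/mol and misses by 0.4 kcal/mol: within the allowance; for this one step adding the median widens the miss. This step belongs to the 53 steps counted.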